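In `CO[C:9]1=[CH:11][C@H:8]2[O:4][C:6](=O)[C@@H:2]1[C:10](SC)=[C:1]2C>>CO[c:9]1[cH:11][cH:8][c:1](C)[c:10](SC)[cH:2]1.O=[C:6]=[O:4]`, the reactant carries a methoxy group on C9, a methylthio group on C10 and a methyl group on C1, and each of these three carbons stands right next to a bridgehead: C9 and C10 are both bonded to C2, and C1 is bonded to C8.

The step drawn here, read from left to right, is a retro-Diels-Alder loss of carbon dioxide from the bicyclic adduct of a 2-pyrone and an alkyne.

The two bridgeheads, C2 and C8, each bear one hydrogen, and three bridges of two atoms join them. One bridge is C9 and C11, joined by a double bond, with C9 on C2 and C11, which bears a hydrogen, on C8. A second is C10 and C1, also joined by a double bond, with C10 on C2 and C1 on C8. The third is the lactone bridge: the carbonyl carbon C6 sits on C2, and the ring oxygen O4 sits on C8. The two carbon bridges and the bridgeheads make up a six-membered carbon ring, C2, C9, C11, C8, C1 and C10, and the lactone bridge spans it.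

Two bonds break, and no bond forms between atoms that were apart. C2-C6 breaks, which takes the carbonyl carbon off C2. C8-O4 breaks, which takes the ring oxygen off C8. Both broken bonds run from a bridgehead to the lactone bridge, and that bridge leaves as one molecule. O4-C6 rises to a double bond, so C6 now has double bonds to both of its oxygens.

What is new in the other product is a benzene ring on the six carbons of the old carbon ring. C2-C9, C2-C10, C11-C8 and C8-C1 gain double-bond character, while C9-C11 and C10-C1 drop from double bonds to bonds of that ring. C2 and C8 now each bear only their hydrogen outside the ring, and the hydrogen on C2 stands between the methoxy carbon and the methylthio carbon.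

In this class one molecule passes through the saddle point; level, geometries and harmonic frequencies: B3LYP-D3(BJ)/def2-SVP; an ideal gas, 298.15 K, 1 atm; barriers count from the reactant at its lowest located minimum.

The Gibbs free energy of activation is the electronic barrier plus the changes in zero-point energy and thermal enthalpy, plus the entropy term, which is minus the temperature times the change in entropy.

This reaction's barrier: 12.1 kcal/mol in electronic energy, 11.0 kcal/mol in free energy; the correction is -1.1 kcal/mol.

In the 163 reactions counted for this class the median correction is -1.9 kcal/mol, four in five from -2.2 kcal/mol to -1.5 kcal/mol; here it lies over that range.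

Among these reactions a correction of -1.9 kcal/mol brought the electronic barrier to the one in free energy, within a margin of 0.4 kcal/mol, in at least four cases in five.

Here: 12.1 kcal/mol less 1.9 kcal/mol leaves 10.2 kcal/mol, against 11.0 kcal/mol computed: 0.8 kcal/mol apart, outside the margin.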